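Student: When someone quotes the barrier of this cycloaddition, which number do they mean?

Let us start from the molecules as drawn. The diazo compound `COC(=O)[C:8](C#N)=[N+:3]=[N-:6]` has C8 bonded to a methyl ester group, a cyano group and the nitrogen N3, and N3 is bonded to the terminal nitrogen N6. The alkyne `Cl[C:9]#[CH:7]` has a chlorine on C9 and a hydrogen on C7. In the product `COC(=O)[C@:8]1(C#N)[N:3]=[N:6][CH:7]=[C:9]1Cl` a new bond C8-C9 forms and a new bond N6-C7 forms. The reacting atoms C8, N3, N6, C7 and C9 make up a ring of five atoms at the transition state, with the ester carbonyl group and the C8-N3 double bond in the arrangement called s-trans.

The forecaster reasoned that the ester and cyano groups on C8 drain the diazo unit and leave it a weak nucleophile. It thought that the chlorine both pushes and pulls on the triple bond, so that the alkyne would be neither rich nor poor in electrons. Orbital matching was expected to be mediocre in either direction, and the forecaster judged a terminal alkyne a stiffer partner than an alkene. The barrier should therefore lie somewhat above that of an activated diazoester with an alkene. For the reaction energy, the forecaster argued that trading pi bonds for two sigma bonds should release much energy, which the quaternary carbon of the ring would temper.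

Now a convention is needed: barriers are counted from the separated molecules; unless something else is named they are given in electronic energy, in the gas phase, at ωB97M-V/def2-TZVP//B3LYP-D3(BJ)/def2-SVP. For this saddle point the calculation finds a barrier of 23.4 kcal/mol in electronic energy above the separated molecules at ωB97M-V/def2-TZVP//B3LYP-D3(BJ)/def2-SVP in the gas phase. On the height of the climb, the blind forecast of 18.0 kcal/mol for the barrier in electronic energy above the separated molecules at ωB97M-V/def2-TZVP//B3LYP-D3(BJ)/def2-SVP in the gas phase came out 5.4 kcal/mol too low. The blind forecast of -40.0 kcal/mol for the reaction energy in electronic energy between the separate, relaxed molecules of the two sides at ωB97M-V/def2-TZVP//B3LYP-D3(BJ)/def2-SVP in the gas phase came out 4.8 kcal/mol too high.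

Next, the kind of energy. Zero-point energy is the vibrational energy that a molecule keeps even in its lowest vibrational state. With it included one obtains a barrier of 23.7 kcal/mol in electronic energy with zero-point energy above the separated molecules at ωB97M-V/def2-TZVP//B3LYP-D3(BJ)/def2-SVP in the gas phase. The enthalpy version is a barrier of 23.2 kcal/mol in enthalpy above the separated molecules at ωB97M-V/def2-TZVP//B3LYP-D3(BJ)/def2-SVP in the gas phase. Then comes the free energy, with a barrier of 34.8 kcal/mol in free energy (harmonic, 1 atm) above the separated molecules at ωB97M-V/def2-TZVP//B3LYP-D3(BJ)/def2-SVP in the gas phase. Treating the low modes differently leads to a barrier of 35.4 kcal/mol in free energy (low modes after Grimme, 1 atm) above the separated molecules at ωB97M-V/def2-TZVP//B3LYP-D3(BJ)/def2-SVP in the gas phase. With the other standard state the same treatment yields a barrier of 33.6 kcal/mol in free energy (low modes after Grimme, 1 M) above the separated molecules at ωB97M-V/def2-TZVP//B3LYP-D3(BJ)/def2-SVP in the gas phase.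

Then the level of theory, on unchanged geometries: on the geometries optimised at B3LYP-D3(BJ)/def2-SVP, the saddle point's and those of the minima on both sides, the barrier in electronic energy above the separated molecules in the gas phase comes to 17.5 kcal/mol at B3LYP-D3(BJ)/def2-SVP, 20.8 kcal/mol at B3LYP-D3(BJ)/def2-TZVP, 24.0 kcal/mol at ωB97X-D/6-311+G(d,p) and 23.4 kcal/mol at ωB97M-V/def2-TZVP. Against the geometry's own level, in electronic energy in the gas phase, the change from B3LYP-D3(BJ)/def2-SVP to B3LYP-D3(BJ)/def2-TZVP//B3LYP-D3(BJ)/def2-SVP raises the barrier, counted from the separated molecules, by 3.3 kcal/mol. Likewise, in electronic energy in the gas phase, the change from B3LYP-D3(BJ)/def2-SVP to ωB97X-D/6-311+G(d,p)//B3LYP-D3(BJ)/def2-SVP raises the barrier, counted from the separated molecules, by 6.5 kcal/mol.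

Finally the medium. For acetonitrile, going from the gas phase to a conductor-like polarizable continuum model of acetonitrile at B3LYP-D3(BJ)/def2-SVP, in electronic energy, raises the barrier, counted from the separated molecules, by 2.0 kcal/mol, while going from the gas phase to the SMD (solvation model based on density) continuum model of acetonitrile at B3LYP-D3(BJ)/def2-SVP, in electronic energy, moves the barrier, counted from the separated molecules, by 0.8 kcal/mol, which counts as about the same. For toluene, going from the gas phase to a conductor-like polarizable continuum model of toluene at B3LYP-D3(BJ)/def2-SVP, in electronic energy, raises the barrier, counted from the separated molecules, by 1.2 kcal/mol, and going from the gas phase to the SMD (solvation model based on density) continuum model of toluene at B3LYP-D3(BJ)/def2-SVP, in electronic energy, moves the barrier, counted from the separated molecules, by 0.3 kcal/mol, which counts as about the same.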